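`CC(=O)[C:8]1=[CH:3][CH:6]=[CH:5][C:4](C)(C)[S:1]1`

Question: going from the ring to the open chain in this step, which bonds are lost, which bonds change as drawn, and what stands at the atoms concerned?

Answer: two methyl groups sit on C4 and an acetyl group sits on C8, the two ring atoms bonded to S1, in the reactant `CC(=O)[C:8]1=[CH:3][CH:6]=[CH:5][C:4](C)(C)[S:1]1`, a six-membered ring of one sulfur atom and five carbon atoms. The product `CC(=O)[C:8](/[CH:3]=[CH:6]\[CH:5]=[C:4](C)C)=[S:1]` is an open chain built from the same atoms. As drawn, from left to right, this step is a six-electron ring opening of a 2H-thiopyran, in which the bond from sulfur to the saturated ring carbon breaks, to an open-chain thiocarbonyl compound with a cis middle double bond.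

S1-C4 breaks, and with it the ring is gone. No pair of atoms that is unbonded in the reactant is bonded in the product. S1-C8 rises to a double bond, which places sulfur at one end of the chain with C8 as its sole neighbour. The acetyl group on C8 therefore stands directly beside the carbon-sulfur double bond. C4-C5 rises to a double bond, and the two methyl groups on C4 now sit at the far end of the chain, on an alkene carbon. C3-C8 drops to a single bond. C5-C6 drops to a single bond. C3-C6 rises to a double bond, in the middle of the chain.

The two reaction energies told here are taken between the reactant and the product, each at its lowest located minimum, as the product side's energy less the reactant side's; the geometries, the harmonic frequencies and the energies all come from one level, B3LYP-D3(BJ)/def2-SVP in the gas phase; in this class one molecule becomes another. This step's reaction energy: 13.9 kcal/mol in electronic energy, 13.1 kcal/mol with zero-point energy; the correction is -0.8 kcal/mol. Every vibration keeps some energy even at absolute zero, its zero-point energy; the number of molecules stays the same, so no free motion is traded for vibration: the correction comes from vibrations that have grown stiffer or softer. Over 14,077 computed steps of every class in which one molecule becomes another (up to 26 non-hydrogen atoms), 0.0 kcal/mol is the median correction, and from -0.9 kcal/mol to +1.8 kcal/mol lie four in five; without a class to go by, the estimate is the electronic reaction energy itself, give or take 1.8 kcal/mol. Counting this class alone, 290 steps give a median correction of -1.0 kcal/mol, four in five between -1.2 kcal/mol and -0.8 kcal/mol; the step told here stands at the upper end of that range. On a further step of the class the estimate of the reaction energy with zero-point energy is its electronic reaction energy less 1.0 kcal/mol, give or take 0.2 kcal/mol (how far that range reaches from its median); what the margin covers is the correction's spread, not the error of a reaction energy. On this step the coarser rule adds nothing: 13.9 kcal/mol against 13.1 kcal/mol computed, 0.8 kcal/mol apart, inside the coarser rule's margin of 1.8 kcal/mol. Worked with the class's median, 13.9 kcal/mol less 1.0 kcal/mol comes to 12.9 kcal/mol, 0.2 kcal/mol from the computed 13.1 kcal/mol, inside the class's margin of 0.2 kcal/mol; of the two the class's rule lands nearer. This step's electronic reaction energy is better taken from ωB97M-V/def2-TZVP, which on the same geometries gives +21.3 kcal/mol.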